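How high is the barrier of the step `Cl[C:3]1=[CH:4]C[CH:5]=[CH:7]1.CC1(C)CC(C)(C)[C:9]1=[S:1]>>CC1(C)CC(C)(C)[C:9]12[C@@H:5]1C[C@@H:4]([C:3](Cl)=[CH:7]1)[S:1]2`, and how far does that number differ from level to level?

In `Cl[C:3]1=[CH:4]C[CH:5]=[CH:7]1` a five-membered ring of carbon atoms holds the reacting carbons C4 and C5, which are linked through a methylene group and each carry one hydrogen. The chlorine atom sits on C3, the direct neighbour of C4, and C7 stands next to C5. In `CC1(C)CC(C)(C)[C:9]1=[S:1]` the reacting atoms are C9 and the sulfur S1, joined by a drawn double bond. C9 belongs to a four-membered ring, and both of its ring neighbours carry two methyl groups.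

As drawn, from left to right, this step is a hetero-Diels-Alder reaction of a diene with a thiocarbonyl compound.

Two bonds form, C5-C9 and C4-S1, and C9 stays in its four-membered ring. C9-S1, C5-C7 and C3-C4 each drop to a single bond, and C7-C3 rises to a double bond, with the chlorine atom still on C3.

The saddle point of this step and the minima on both sides were optimised at B3LYP-D3(BJ)/def2-SVP in gas phase; every other level here is a single point on those structures. What barrier does each level yield? What reaction energy stands beside it? How large is each shift of the barrier against the level of the optimisation?

Here the level is B3LYP-D3(BJ)/def2-SVP in the gas phase, energies are told in electronic energy and a barrier is measured from the separated molecules, save where something else is named. The level of the optimisation yields a barrier of 9.4 kcal/mol in electronic energy above the separated molecules at B3LYP-D3(BJ)/def2-SVP in the gas phase. The first single point keeps the functional and changes the basis set, and it comes to a barrier of 10.3 kcal/mol in electronic energy above the separated molecules at B3LYP-D3(BJ)/6-31G(d)//B3LYP-D3(BJ)/def2-SVP in the gas phase. A third basis set with that functional has a barrier of 13.7 kcal/mol in electronic energy above the separated molecules at B3LYP-D3(BJ)/def2-TZVP//B3LYP-D3(BJ)/def2-SVP in the gas phase. A second functional enters with two basis sets, and the first of these yields a barrier of 12.1 kcal/mol in electronic energy above the separated molecules at M06-2X/6-31G(d)//B3LYP-D3(BJ)/def2-SVP in the gas phase. Its other basis set comes to a barrier of 12.8 kcal/mol in electronic energy above the separated molecules at M06-2X/6-311+G(d,p)//B3LYP-D3(BJ)/def2-SVP in the gas phase. A third functional closes the series with a barrier of 14.6 kcal/mol in electronic energy above the separated molecules at ωB97M-V/def2-TZVP//B3LYP-D3(BJ)/def2-SVP in the gas phase.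

Now the reaction energies, level by level in the same order. The level of the optimisation yields a -22.2 kcal/mol reaction energy in electronic energy between the separate, relaxed molecules of the two sides at B3LYP-D3(BJ)/def2-SVP in the gas phase. The first single point has a -20.7 kcal/mol reaction energy in electronic energy between the separate, relaxed molecules of the two sides at B3LYP-D3(BJ)/6-31G(d)//B3LYP-D3(BJ)/def2-SVP in the gas phase. The third basis set with that functional has a -15.6 kcal/mol reaction energy in electronic energy between the separate, relaxed molecules of the two sides at B3LYP-D3(BJ)/def2-TZVP//B3LYP-D3(BJ)/def2-SVP in the gas phase. The second functional yields a -25.3 kcal/mol reaction energy in electronic energy between the separate, relaxed molecules of the two sides at M06-2X/6-31G(d)//B3LYP-D3(BJ)/def2-SVP in the gas phase. With its other basis set it yields a -23.1 kcal/mol reaction energy in electronic energy between the separate, relaxed molecules of the two sides at M06-2X/6-311+G(d,p)//B3LYP-D3(BJ)/def2-SVP in the gas phase. The third functional has a -24.6 kcal/mol reaction energy in electronic energy between the separate, relaxed molecules of the two sides at ωB97M-V/def2-TZVP//B3LYP-D3(BJ)/def2-SVP in the gas phase.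

Last comes the shift of each barrier against the level of the optimisation, taken in the same order of levels. For the first single point, in electronic energy in the gas phase, the change from B3LYP-D3(BJ)/def2-SVP to B3LYP-D3(BJ)/6-31G(d)//B3LYP-D3(BJ)/def2-SVP moves the barrier, counted from the separated molecules, by 0.9 kcal/mol: the two values count as about the same. For the third basis set, in electronic energy in the gas phase, the change from B3LYP-D3(BJ)/def2-SVP to B3LYP-D3(BJ)/def2-TZVP//B3LYP-D3(BJ)/def2-SVP raises the barrier, counted from the separated molecules, by 4.3 kcal/mol. For the second functional, in electronic energy in the gas phase, the change from B3LYP-D3(BJ)/def2-SVP to M06-2X/6-31G(d)//B3LYP-D3(BJ)/def2-SVP raises the barrier, counted from the separated molecules, by 2.7 kcal/mol. With its other basis set, in electronic energy in the gas phase, the change from B3LYP-D3(BJ)/def2-SVP to M06-2X/6-311+G(d,p)//B3LYP-D3(BJ)/def2-SVP raises the barrier, counted from the separated molecules, by 3.4 kcal/mol. For the third functional, in electronic energy in the gas phase, the change from B3LYP-D3(BJ)/def2-SVP to ωB97M-V/def2-TZVP//B3LYP-D3(BJ)/def2-SVP raises the barrier, counted from the separated molecules, by 5.2 kcal/mol.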